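`COC(=O)c1ccc(-[c:8]2[n:3][s:4][c:6](=O)[o:7]2)cc1`

Let us begin with what we can read off the board. C8 carries the aryl ring, and that ring has a methyl ester group in the para position. C8 is also bonded to N3 and O7. N3 is joined to S4, S4 to C6, and C6 back to O7, while C6 bears the exocyclic carbonyl oxygen. The starting heterocycle is a five-membered ring. The step we want to follow is `COC(=O)c1ccc(-[c:8]2[n:3][s:4][c:6](=O)[o:7]2)cc1>>COC(=O)c1ccc([C:8]#[N+:3][S-:4])cc1.O=[C:6]=[O:7]`.

The step drawn here, read from left to right, is a loss of carbon dioxide from a 1,3,4-oxathiazol-2-one to a nitrile sulfide.

We can count the changes from the drawing. C8-O7 breaks, and S4-C6 breaks. On the right-hand side, C8 and N3 are drawn with a triple bond, N3 carries a positive formal charge and S4 carries a negative one. C6 departs with O7 as carbon dioxide. The ester group is drawn alike on both sides.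

Before any numbers, what should we look for on the way up? The forecaster reasoned that the ring should be only weakly aromatic. It thought the long, polarizable S4-C6 bond would be cheap to break. It also thought the stronger C8-O7 bond would be paid for by growing triple-bond character in C8-N3. The forecaster argued that the ester should ease the climb only slightly, because the transition state should carry little charge separation.

For the overall energy change, the forecaster reasoned that the nitrile sulfide should be a high-energy dipole. It expected that carbon dioxide would not repay the lost ring bonds in full, which would leave the step uphill in electronic energy.

Now we need a height for this climb. The level is ωB97M-V/def2-TZVP//B3LYP-D3(BJ)/def2-SVP in the gas phase and the energies are given in electronic energy, unless something else is named; a barrier is counted from the reactant at its lowest located minimum. The calculation arrives at a 42.1 kcal/mol barrier in electronic energy above the reactant at its lowest located minimum at ωB97M-V/def2-TZVP//B3LYP-D3(BJ)/def2-SVP in the gas phase. The blind forecast of 33.0 kcal/mol for the barrier in electronic energy above the reactant at its lowest located minimum at ωB97M-V/def2-TZVP//B3LYP-D3(BJ)/def2-SVP in the gas phase came out 9.1 kcal/mol too low.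

Let us keep the structures on the board and change the method. On the geometries optimised at B3LYP-D3(BJ)/def2-SVP, the saddle point's and those of the minima on both sides, the barrier in electronic energy above the reactant at its lowest located minimum in the gas phase comes to 34.1 kcal/mol at B3LYP-D3(BJ)/def2-SVP, 34.8 kcal/mol at B3LYP/6-31G(d), 40.3 kcal/mol at PBE0-D3(BJ)/def2-SVP, 38.7 kcal/mol at ωB97X-D/6-311+G(d,p) and 42.1 kcal/mol at ωB97M-V/def2-TZVP.

We can take these methods one at a time. Set against B3LYP-D3(BJ)/def2-SVP, B3LYP/6-31G(d)//B3LYP-D3(BJ)/def2-SVP moves the barrier, counted from the reactant at its lowest located minimum, by 0.7 kcal/mol, which counts as about the same, both in electronic energy in the gas phase. Next on the board, set against B3LYP-D3(BJ)/def2-SVP, PBE0-D3(BJ)/def2-SVP//B3LYP-D3(BJ)/def2-SVP raises the barrier, counted from the reactant at its lowest located minimum, by 6.2 kcal/mol, both in electronic energy in the gas phase. Then, set against B3LYP-D3(BJ)/def2-SVP, ωB97X-D/6-311+G(d,p)//B3LYP-D3(BJ)/def2-SVP raises the barrier, counted from the reactant at its lowest located minimum, by 4.6 kcal/mol, both in electronic energy in the gas phase.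

The surroundings are the remaining question, with two solvents and two continuum models for each. Going from the gas phase to a conductor-like polarizable continuum model of toluene at B3LYP-D3(BJ)/def2-SVP, in electronic energy, moves the barrier, counted from the reactant at its lowest located minimum, by 0.3 kcal/mol, which counts as about the same. Staying with that solvent, going from the gas phase to the SMD (solvation model based on density) continuum model of toluene at B3LYP-D3(BJ)/def2-SVP, in electronic energy, moves the barrier, counted from the reactant at its lowest located minimum, by 0.7 kcal/mol, which counts as about the same. With the other solvent, going from the gas phase to a conductor-like polarizable continuum model of acetonitrile at B3LYP-D3(BJ)/def2-SVP, in electronic energy, moves the barrier, counted from the reactant at its lowest located minimum, by 0.7 kcal/mol, which counts as about the same. Finally, going from the gas phase to the SMD (solvation model based on density) continuum model of acetonitrile at B3LYP-D3(BJ)/def2-SVP, in electronic energy, lowers the barrier, counted from the reactant at its lowest located minimum, by 1.2 kcal/mol.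

That leaves the place where the step leads. The path ends with a 17.6 kcal/mol reaction energy in electronic energy between the minima at the two ends of the path at ωB97M-V/def2-TZVP//B3LYP-D3(BJ)/def2-SVP in the gas phase. The same path has an 8.4 kcal/mol reaction energy in electronic energy between the minima at the two ends of the path at B3LYP-D3(BJ)/def2-SVP in the gas phase. The step also carries a 22.1 kcal/mol reaction energy in electronic energy between the separate, relaxed molecules of the two sides at ωB97M-V/def2-TZVP//B3LYP-D3(BJ)/def2-SVP in the gas phase. The blind forecast of 9.0 kcal/mol for the reaction energy in electronic energy between the separate, relaxed molecules of the two sides at ωB97M-V/def2-TZVP//B3LYP-D3(BJ)/def2-SVP in the gas phase came out 13.1 kcal/mol too low.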